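Let us put the starting molecule on the board: `C/[CH:6]=[CH:2]\[CH2:9][O:5]O`. Reading along the chain, we meet a methyl group on C6, then the double bond from C6 to C2, with one hydrogen on each of those two carbons. C9 is a methylene carbon joined to C2 by a single bond, and it carries O5. O5 in turn carries a second oxygen, which ends in a hydrogen. Those two oxygens make up a hydroperoxy group on C9.

Now we look across the arrow at `C=CC(C)OO`. The hydroperoxy group now stands on the carbon that bears the methyl group, and the chain ends in a methylene carbon doubly bonded to its neighbour. With labels on, we write the whole change as `C/[CH:6]=[CH:2]\[CH2:9][O:5]O>>C[CH:6]([O:5]O)[CH:2]=[CH2:9]`. We can list what has to happen. C6-O5 forms and C9-O5 breaks. C2-C6 drops to a single bond, and C9-C2 rises to a double bond. O5 is the atom that travels, from one end of the three-carbon unit to the other. At the transition state the reacting atoms form a ring of four atoms: C6, C2, C9 and O5.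

Where, then, is the fork? Both paths start from the same reactant and change the same bonds. They differ only by name, so there is no real fork: they are one and the same reaction, and that reaction gives both enantiomers of the product. Any gap between their numbers comes only from the shapes of the structures computed, not from the hand or stereo mark drawn. Path 2 ends at `[CH2:9]=[CH:2][CH:6](C)[O:5]O`, with the configuration at C6 left open. Path 1 ends at `[CH2:9]=[CH:2][C@@H:6](C)[O:5]O`, with that configuration written out. In the product C6 bears four different groups: the methyl group, a hydrogen, the hydroperoxy group and the unit of C2 and C9.

What would one expect from the structures alone? The forecaster reasoned that an achiral reactant would offer C6 to the oxygen from either face with equal ease. It reasoned that the two faces would give mirror-image transition structures of identical energy. It expected any gap in the calculation to come from numerical or conformational noise. The forecaster expected that the two barriers would be the same.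

Now we need energies. Energies are given in electronic energy at ωB97M-V/def2-TZVP//B3LYP-D3(BJ)/def2-SVP in the gas phase, unless something else is named, and a barrier is counted from the minimum at the reactant end of the path. On the height of the two barriers, the blind forecast that the two barriers would come out about the same holds: the barrier in electronic energy above the minimum at the reactant end of the path at ωB97M-V/def2-TZVP//B3LYP-D3(BJ)/def2-SVP in the gas phase on path 1, 57.4 kcal/mol, and that on path 2, 57.4 kcal/mol, are about the same.

We go on to the saddle points. The bond orders are of Wiberg's kind, in the IAO basis, at B3LYP-D3(BJ)/def2-SVP. We take path 1 and look at its two carbon-oxygen bonds, one on its way in and one on its way out. C9-O5 at the transition state of path 1, 2.19 Å, is shorter than C6-O5, 2.24 Å. In the same structure, C9-O5 is further along than C6-O5 at the transition state of path 1. We repeat the look on path 2. C9-O5 at the transition state of path 2, 2.19 Å, is shorter than C6-O5, 2.24 Å. In that structure too, C9-O5 is further along than C6-O5 at the transition state of path 2.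

How far has each path come overall? The transition state is central in both paths. Laid next to each other, the two paths are about the same in the C6-O5 distance, the C9-O5 distance, the share of its change in bond order that C6-O5 has made and the share of its change in bond order that C9-O5 has made, all at the transition state.

What is the gap between them? The barrier in electronic energy above the minimum at the reactant end of the path at ωB97M-V/def2-TZVP//B3LYP-D3(BJ)/def2-SVP in the gas phase of path 2 and that of path 1 lie 0.0 kcal/mol apart, which counts as about the same. Path 2 and path 1 are the same reaction, so there is no winner to name.

There is a second pair of barrier heights to write down. Path 1 has a 51.0 kcal/mol barrier in electronic energy above the minimum at the reactant end of the path at B3LYP-D3(BJ)/def2-SVP in the gas phase on path 1. Path 2 has a 51.0 kcal/mol barrier in electronic energy above the minimum at the reactant end of the path at B3LYP-D3(BJ)/def2-SVP in the gas phase on path 2.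

At the product end of the board we write the last pair of energies. The reaction energy in electronic energy between the minima at the two ends of the path at ωB97M-V/def2-TZVP//B3LYP-D3(BJ)/def2-SVP in the gas phase on path 1, -1.8 kcal/mol, and that on path 2, -1.9 kcal/mol, are about the same.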